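`[CH3:9][OH:7].COC(=O)CC(C)(C)[CH:5]=[O:4]>>[CH2:9]=[O:7].COC(=O)CC(C)(C)[CH2:5][OH:4]`

`[CH3:9][OH:7].CC(C)(c1ccccn1)[CH:5]=[O:4]>>[CH2:9]=[O:7].CC(C)(c1ccccn1)[CH2:5][OH:4]`

Each of the two reactions drawn here, read from left to right, is an uncatalysed transfer of two hydrogens from an alcohol to a carbonyl group.

In both reactions one reactant is methanol, whose carbon C9 carries H9 and whose oxygen O7 carries H7. The other reactant in both is an aldehyde, with C5 double-bonded to O4 and joined to an unlabelled quaternary carbon that also holds two methyl groups. Two bonds form, H9-C5 and H7-O4, and two bonds break, H9-C9 and O7-H7. H9 thus passes from carbon to carbon and H7 from oxygen to oxygen. C9-O7 rises to a double bond, and C5-O4 drops to a single bond. The one group that is changed stands on the quaternary carbon. In the (methoxycarbonyl)methyl member it is a methylene linked to a methyl ester; in the 2-pyridyl member it is a pyridine ring, attached through the ring carbon next to the ring nitrogen. The group is therefore on no reacting atom: it is bonded to the neighbour of C5, and that neighbour neither gains nor loses a bond. One product of both reactions is formaldehyde, made of C9 and O7 with their remaining hydrogens. The other is a primary alcohol, in which C5 carries the former H9 and O4 carries the former H7, with the methyl ester or the pyridine ring unchanged as drawn.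

The two barriers have the same kind of zero: the separated molecules; which barrier is the lower is said only for gaps over 1.0 kcal/mol; no structure is optimised anew for the other kind of energy: geometries and harmonic frequencies are those of B3LYP-D3(BJ)/def2-SVP; the barriers are given at B3LYP-D3(BJ)/def2-SVP, in the gas phase, all of them; the zero-point-corrected energy is the electronic energy plus the zero-point energy of the harmonic vibrations.

The (methoxycarbonyl)methyl member's barrier stands at 18.1 kcal/mol and the 2-pyridyl member's at 19.7 kcal/mol in electronic energy; the (methoxycarbonyl)methyl member's is the lower by 1.6 kcal/mol.

In the zero-point-corrected energy one finds a barrier of 16.4 kcal/mol for the (methoxycarbonyl)methyl member and of 17.6 kcal/mol for the 2-pyridyl member; between the two lies a gap of 1.2 kcal/mol, the (methoxycarbonyl)methyl member being the lower.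

The (methoxycarbonyl)methyl member's barrier moves by -1.7 kcal/mol from electronic energy to the zero-point-corrected energy, the 2-pyridyl member's by -2.1 kcal/mol; the gap, the 2-pyridyl member's barrier less the (methoxycarbonyl)methyl member's, goes from +1.6 kcal/mol to +1.2 kcal/mol: a move of 0.4 kcal/mol.

Across 250 counted pairs of 226 reactions in this class, 2.5 kcal/mol is the median size of a barrier's move and 0.2 kcal/mol that of a gap's; eight of ten gaps move by 0.3 kcal/mol or less; counted over the 136 pairs whose gap is called in electronic energy: the same order in the zero-point-corrected energy in 118, the other order in none, too close to call in 18; the count takes in this pair too.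

With a further pair of the class in view, the gap in electronic energy stands for the gap in the zero-point-corrected energy, give or take 0.3 kcal/mol in eight cases of ten; against a gap's 0.2 kcal/mol, a barrier's own median move is 2.5 kcal/mol: twice as much or more; none of these numbers says how accurate the harmonic treatment is.

For this pair the gap's move is 0.4 kcal/mol: beyond the 0.3 kcal/mol that covers eight cases of ten; the (methoxycarbonyl)methyl member has the lower barrier in electronic energy and in the zero-point-corrected energy alike: the order holds.

How often such an estimate holds was counted on some computed cases of the class; for further cases it may hold less often.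

B3LYP-D3(BJ)/def2-SVP puts the electronic barriers too low: on the same geometries ωB97M-V/def2-TZVP gives 28.4 kcal/mol for the (methoxycarbonyl)methyl member and 28.7 kcal/mol for the 2-pyridyl member. By those values the two barriers are too close to rank. With zero-point energy, by the same corrections as above, they become 26.7 kcal/mol for the (methoxycarbonyl)methyl member and 26.6 kcal/mol for the 2-pyridyl member, so there the two barriers are too close to rank.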